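As drawn, `O=[C:1]1[CH2:5][CH2:3][CH2:7]1` is a four-membered ring built from one carbonyl carbon, C1, and three methylene carbons. C1 carries the oxygen and is joined within the ring to C5 and to C7. C3 sits opposite C1 and is joined to C5 and to C7. The products are `[CH2:7]=[CH2:3]` and `O=[C:1]=[CH2:5]`. To reach them, C1-C7 breaks and C5-C3 breaks. C3-C7 rises to a double bond in the alkene fragment, and C1-C5 rises to a double bond beside the carbonyl group in the other fragment. The carbonyl group is the only substituent on the ring, and the two breaking bonds differ in their relation to it: one of them ends at the carbonyl carbon itself, the other ends at the methylene carbon next to it.

What would one anticipate from these structures alone? The forecaster reasoned that cleaving two carbon-carbon single bonds in the same step should be costly, since the new pi bonds would be only partly made at the top of the climb. It reasoned that stretching C5-C3 would leave a developing radical-like centre on C5, where the adjacent carbonyl pi system could delocalise it. To the forecaster, stretching C1-C7 would be the poorer opening move, because C1 would have to give up a partner and start on the cumulated double bond while C5 was still tied. The forecaster therefore expected C5-C3 to go ahead of C1-C7. The forecaster judged that one bond should be well along at the saddle point while the other should remain largely intact, so that the overall position would be central. It also expected a single continuous passage, with no flat region that would separate the two cleavages.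

Two conventions are needed for what comes next: unless something else is named, an energy here is an electronic energy at B3LYP-D3(BJ)/def2-SVP in the gas phase, and a barrier is counted from the minimum at the reactant end of the path, and bond orders are Wiberg bond orders in the IAO basis.

The place to look on the reactant side of the path is the pair of ring bonds that must break. In the calculation, at 26% of the stretch of the path in which the bonds change the electronic energy at B3LYP-D3(BJ)/def2-SVP in the gas phase is 40.0 kcal/mol above the minimum at the reactant end of the path, with C1-C7 at 1.55 Å (bond order 0.90), C5-C3 at 2.16 Å (0.76). The next thing to locate is the top of the profile. The computed path has a barrier of 53.2 kcal/mol in electronic energy above the minimum at the reactant end of the path at B3LYP-D3(BJ)/def2-SVP in the gas phase. A single-point refinement on the same geometry yields a barrier of 57.0 kcal/mol in electronic energy above the minimum at the reactant end of the path at ωB97M-V/def2-TZVP//B3LYP-D3(BJ)/def2-SVP in the gas phase. Concerning the height, the blind forecast of 57.0 kcal/mol for the barrier in electronic energy above the minimum at the reactant end of the path at B3LYP-D3(BJ)/def2-SVP in the gas phase lies 3.8 kcal/mol over the calculated value. As to where the saddle point stands among the bond changes, the blind forecast that the transition state would be central holds: judged by how far the bond changes have come, the transition state is central.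

Beyond the top, what remains to inspect is the separation of the two fragments. Close to the product end, at 96% of the stretch of the path in which the bonds change the electronic energy at B3LYP-D3(BJ)/def2-SVP in the gas phase is 37.3 kcal/mol above the minimum at the reactant end of the path, with C1-C7 at 2.37 Å (bond order 0.10), C5-C3 at 2.80 Å (0.03).

Two questions about the course of the path remain. On the sequence of the two cleavages, the blind forecast that C5-C3 would change before C1-C7 along the path holds: along the path C1-C7 lags behind C5-C3. The forecast that the path would run in one stage holds: along the path the bonds change in one stage.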